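Bonds to break in `COC(=O)[c:4]1[n:1][n:5][n:2](-c2cccc(C#N)c2)[n:6]1>>COC(=O)[C:4]#[N+:6][N-:2]c1cccc(C#N)c1.[N:1]#[N:5]`: C4-N1 and N2-N5; bonds to make between atoms that start apart: none. As drawn, from left to right, this step is a loss of dinitrogen from a 2-substituted tetrazole to a nitrile imine. The reactant's ring has five members, one carbon and four nitrogens, and going round from C4 the order is N1, N5, N2, N6 and back to C4. C4 carries the methyl ester through its carbonyl carbon, and that ester group is the one substituent on the ring carbon. N2 carries a phenyl ring with a cyano group meta to the point of attachment, while N1, N5 and N6 carry nothing beyond their ring neighbours. Cutting C4-N1 takes N1 away from C4, cutting N2-N5 takes N5 away from N2, and the adjacent pair N1 and N5 leaves the ring as one unit. That pair is the small product, dinitrogen, in which N5-N1 is drawn as a triple bond. The remaining atoms form an open chain running C4, N6, N2. In that chain C4-N6 is drawn as a triple bond, N6 carries a formal positive charge and N2 a formal negative charge. Both product molecules are neutral overall. A barrier is counted from the reactant at its lowest located minimum; the level is B3LYP-D3(BJ)/def2-SVP throughout, and the kind of energy is electronic; the structures are the gas-phase ones throughout, and a solvent model is laid on them in single-point calculations. This step has a barrier of 34.0 kcal/mol in the gas phase and one of 35.8 kcal/mol in a conductor-like polarizable continuum model of toluene: a change of +1.8 kcal/mol. In the class as counted, 274 steps, this change of medium moves the barrier by +1.7 kcal/mol in the median; +0.6 kcal/mol to +2.0 kcal/mol covers eight of ten steps; this step belongs to those counted and lies within that span. Should a further step of the class come up, the barrier in the gas phase plus 1.7 kcal/mol serves as the estimate of the one in the conductor-like model of toluene; the margin that goes with the estimate is 1.1 kcal/mol, the span's greatest distance from the median; no error of a continuum model is in that margin, only the spread of the shift; at 1.1 kcal/mol the margin is over half of the median's 1.7 kcal/mol: the rule says which way the barrier shifts rather than how far. With this step's own numbers the rule reads 34.0 kcal/mol plus 1.7 kcal/mol, or 35.7 kcal/mol, beside 35.8 kcal/mol computed in the conductor-like model of toluene, and that leaves 0.1 kcal/mol, inside the margin; without the 1.7 kcal/mol of the rule the gap is 1.8 kcal/mol.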